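What are the barrier and the transition state of the step `Fc1ccc([N:9]=[N+:8]=[N-:6])cc1.C/[CH:1]=[CH:3]\CC#N>>C[C@@H:1]1[N:9](c2ccc(F)cc2)[N:8]=[N:6][C@@H:3]1CC#N`?

The forecaster reasoned that the two new carbon-nitrogen bonds would form in a single transition state. As drawn, from left to right, this step is a 1,3-dipolar cycloaddition of an azide to an alkene. Partner A is `[N-:6]=[N+:8]=[N:9]c1ccc(F)cc1`, which bears N6, N8 and N9, and partner B is `C/[CH:1]=[CH:3]\CC#N`, which bears C1 and C3. In the drawing, N9 carries the para-fluorophenyl ring, C1 carries the methyl group and C3 carries the cyanomethyl group. N9, N8 and N6 are the three atoms of the azide chain and C1 and C3 are the two alkene carbons, so these five atoms close a ring in the product.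

The forecaster judged the alkene to be essentially unactivated, since neither substituent would be conjugated with the double bond. It reasoned that the cyano group would withdraw only weakly from one carbon away. The forecaster expected a sluggish reaction from such an alkene, and it guessed a barrier to match. For the two new bonds, the forecaster reasoned that N6 would be the less encumbered end and that C3 would be slightly depleted by the nearby cyano group, and it mistook N6 for the more nucleophilic end, which in an azide is the substituted nitrogen, here N9. It expected the aryl group on N9 to slow the approach to the methyl-bearing C1. The forecaster concluded that N6-C3 would be the shorter of the two forming bonds at the transition state. It expected a moderate exothermicity, and it expected a central transition state.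

The answer starts with the shape of the path. The path has a single stage, and its saddle point has a single imaginary frequency of 395i cm-1. At this structure the reacting atoms form a ring of five atoms. The first forming bond in the calculation has an N9-C1 distance of 2.18 Å at the transition state. The forecast of 2.27 Å for N9-C1 came out 0.09 Å too long, which counts as a hit. The second forming bond has an N6-C3 distance of 2.10 Å. The forecast of 2.17 Å for N6-C3 came out 0.07 Å too long, which counts as a hit. For scale, the calculation has an N9-C1 distance of 1.47 Å at the product end of the path and an N6-C3 distance of 1.48 Å.

How far have the bonds come at the saddle point? Charges are IAO charges and bond orders are Wiberg bond orders in the IAO basis, at B3LYP-D3(BJ)/def2-SVP. The new bonds carry a bond order of 0.31 for N9-C1 at the transition state and a bond order of 0.38 for N6-C3. The bonds of the two starting molecules carry a bond order of 1.39 for N9-N8, a bond order of 1.50 for C1-C3 and a bond order of 2.08 for N6-N8. N9-C1 stands at 33% of its change in bond order, and N6-C3 stands at 39% of its change in bond order. The two forming bonds have made 36% of their change in bond order on average, and the computed structure has a synchronicity of 0.92 at the transition state. The blind forecast that the transition state would be central does not hold: the transition state is early. On the flow of charge, partner A has taken up 0.06 e of charge at the transition state, and partner B has given up 0.06 e of charge at the transition state.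

Now the energies. The level is M06-2X/def2-TZVP//B3LYP-D3(BJ)/def2-SVP in the gas phase, the energies are given in electronic energy and a barrier is counted from the separated molecules, unless something else is named. Partner A needs 23.1 kcal/mol of electronic energy to distort partner A into its transition-state shape at B3LYP-D3(BJ)/def2-SVP in the gas phase. Partner B needs 8.9 kcal/mol of electronic energy to distort partner B into its transition-state shape at B3LYP-D3(BJ)/def2-SVP in the gas phase. Against these costs stands an electronic interaction energy of -21.2 kcal/mol between the two distorted partners at the transition state at B3LYP-D3(BJ)/def2-SVP in the gas phase. The step as a whole has a -29.2 kcal/mol reaction energy between the separate, relaxed molecules of the two sides, in electronic energy at M06-2X/def2-TZVP//B3LYP-D3(BJ)/def2-SVP in the gas phase. The first figure for the climb is a barrier that comes to 10.7 kcal/mol above the separated molecules, in electronic energy at B3LYP-D3(BJ)/def2-SVP in the gas phase. The final figure is a barrier that comes to 19.9 kcal/mol above the separated molecules, in electronic energy at M06-2X/def2-TZVP//B3LYP-D3(BJ)/def2-SVP in the gas phase. The blind forecast of 22.5 kcal/mol for the barrier in electronic energy above the separated molecules at M06-2X/def2-TZVP//B3LYP-D3(BJ)/def2-SVP in the gas phase came out 2.6 kcal/mol too high.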